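`Cc1ccc([N:9]=[N+:4]=[N-:1])cc1.C/[CH:8]=[CH:6]\OC(F)(F)F`

The question is what the group on N9 does to the barrier when an aryl azide adds to one alkene, and which other quantity changes from member to member along with it.

The alkene is `C/[CH:8]=[CH:6]\OC(F)(F)F`, the same in all six members. Its double bond joins C8, which bears a methyl group and one hydrogen, to C6, which bears a trifluoromethoxy group and one hydrogen. The azide is a chain of three nitrogens, as in `Cc1ccc([N:9]=[N+:4]=[N-:1])cc1`. N9 at one end is bound to the aryl ring, N4 in the middle carries the formal positive charge, and N1 at the other end carries the formal negative charge. The reaction of the 4-methylphenyl member is drawn as `Cc1ccc([N:9]=[N+:4]=[N-:1])cc1.C/[CH:8]=[CH:6]\OC(F)(F)F>>Cc1ccc([N:9]2[N:4]=[N:1][C@@H:8](C)[C@H:6]2OC(F)(F)F)cc1`.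

Two bonds form, N9-C6 and N1-C8, and the reacting atoms N9, N4, N1, C8 and C6 form a ring of five atoms at the transition state. C6-C8 drops to a single bond, and so does N9-N4. The product ring therefore holds the aryl group on N9, the trifluoromethoxy group on C6 and the methyl group on C8, with a double bond drawn between N4 and N1. C6 ends up bound to N9, and C8 to N1, in every member.

Only the aryl group differs, and the difference lies outside the reacting atoms. Each member keeps a six-membered carbon ring on N9, and the variable substituent stands on that ring. Five members have it on the ring carbon opposite the one bound to N9: the 4-methylphenyl, 4-(trifluoromethyl)phenyl, 4-fluorophenyl, 4-chlorophenyl and 4-cyanophenyl members, the last of these drawn as `N#Cc1ccc([N:9]=[N+:4]=[N-:1])cc1`. The 3-fluorophenyl member, `[N-:1]=[N+:4]=[N:9]c1cccc(F)c1`, stands alone with its fluorine on a meta carbon. No substituent stands on a ring carbon next to the one bound to N9. By the atom attached to the ring, the members fall into two groups. The methyl, trifluoromethyl and cyano groups are joined through carbon, while the 4-fluorophenyl, 3-fluorophenyl and 4-chlorophenyl members carry a halogen directly on the ring.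

From these structures alone a forecaster made a ranking. The forecaster reasoned that the trifluoromethyl group on oxygen would weaken the donation of the oxygen lone pair. The forecaster argued that C8 would still be the more electron-rich end of the alkene. The alkene was thought to supply the filled orbital and the azide the empty one. The forecaster expected that the barrier would fall as the aryl ring on N9 became more electron-withdrawing. The forecaster reasoned that such a ring would lower the accepting orbital of the azide. The forecaster judged that the cyano group would be the strongest acceptor and would give the lowest barrier. The trifluoromethyl group was thought to come next as a strong inductive acceptor. The forecaster thought that fluorine at the meta position would act almost purely inductively and would place the 3-fluorophenyl member below the 4-chlorophenyl one. The forecaster assumed that weak lone-pair donation would partly offset the inductive pull of chlorine. Fluorine at the para position was thought to be nearly neutral overall, which would put the 4-fluorophenyl member above the 4-chlorophenyl one. The forecaster expected that the methyl group would act as a donor and would give the highest barrier.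

For the energies, here the level is ωB97M-V/def2-TZVP//B3LYP-D3(BJ)/def2-SVP in the gas phase, energies are told in electronic energy and a barrier is measured from the separated molecules, save where something else is named.

Concerning the ordering of the six barriers, the blind forecast that the barriers would rise in the order the 4-cyanophenyl member, the 4-(trifluoromethyl)phenyl member, the 3-fluorophenyl member, the 4-chlorophenyl member, the 4-fluorophenyl member and the 4-methylphenyl member stays open: the calculation does not settle it: in rising order of the barrier in electronic energy above the separated molecules at ωB97M-V/def2-TZVP//B3LYP-D3(BJ)/def2-SVP in the gas phase: the 4-fluorophenyl member, 20.8 kcal/mol, and the 4-chlorophenyl member, 20.9 kcal/mol, and the 4-methylphenyl member, 20.9 kcal/mol, and the 4-cyanophenyl member, 21.0 kcal/mol, and the 3-fluorophenyl member, 21.1 kcal/mol, and the 4-(trifluoromethyl)phenyl member, 21.1 kcal/mol, about the same. The calculation finds a range of 0.3 kcal/mol between the lowest and the highest value of the barrier in electronic energy above the separated molecules at ωB97M-V/def2-TZVP//B3LYP-D3(BJ)/def2-SVP in the gas phase in the series.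

Does the reaction energy change from member to member? In rising order of the reaction energy in electronic energy between the separate, relaxed molecules of the two sides at ωB97M-V/def2-TZVP//B3LYP-D3(BJ)/def2-SVP in the gas phase: the 4-(trifluoromethyl)phenyl member, -33.5 kcal/mol, and the 4-cyanophenyl member, -33.5 kcal/mol, and the 3-fluorophenyl member, -33.3 kcal/mol, and the 4-chlorophenyl member, -33.3 kcal/mol, and the 4-fluorophenyl member, -33.1 kcal/mol, and the 4-methylphenyl member, -33.1 kcal/mol, about the same.

Now the transition state itself, where the two new bonds are only partly made. By bond order is meant the Wiberg bond order in the IAO basis, at B3LYP-D3(BJ)/def2-SVP. The transition state is early in all six members. Three members stand here for the two kinds of substituent place and attachment. N9-C6 has made 30% of its change in bond order at the transition state of the 4-methylphenyl member, and N1-C8 has made 40% of its change in bond order. N9-C6 has made 30% of its change in bond order at the transition state of the 3-fluorophenyl member, and N1-C8 has made 40% of its change in bond order. N9-C6 has made 29% of its change in bond order at the transition state of the 4-cyanophenyl member, and N1-C8 has made 41% of its change in bond order. Averaged over both bonds, the two forming bonds have made 35% of their change in bond order on average at the transition state of the 4-methylphenyl member, and the two forming bonds have made 35% of their change in bond order on average at the transition state of the 4-cyanophenyl member.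

What does the distance across one of the forming bonds look like? The optimised structures give N1-C8 measuring 2.07 Å at the transition state of the 4-methylphenyl member, N1-C8 measuring 2.07 Å at the transition state of the 4-fluorophenyl member and N1-C8 measuring 2.07 Å at the transition state of the 4-chlorophenyl member. The other three members have N1-C8 measuring 2.06 Å at the transition state of the 3-fluorophenyl member, N1-C8 measuring 2.06 Å at the transition state of the 4-(trifluoromethyl)phenyl member and N1-C8 measuring 2.05 Å at the transition state of the 4-cyanophenyl member.

How evenly do the two new bonds change? The computed structures carry a synchronicity of 0.86 at the transition state of the 4-methylphenyl member, a synchronicity of 0.85 at the transition state of the 4-fluorophenyl member and a synchronicity of 0.85 at the transition state of the 4-chlorophenyl member. The other three members come with a synchronicity of 0.85 at the transition state of the 3-fluorophenyl member, a synchronicity of 0.84 at the transition state of the 4-(trifluoromethyl)phenyl member and a synchronicity of 0.83 at the transition state of the 4-cyanophenyl member.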